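The forecaster could see the drawn structures, the bonds that change, the level and the medium, but it could see no number of the calculation. Drawn out, the reaction is `CC[S:3]CCC(=O)OC.C[C:2](=[O:8])[O:5][OH:1]>>CC[S@@:3](CCC(=O)OC)=[O:1].C[C:2]([OH:8])=[O:5]`.

As drawn, from left to right, this step is an oxidation of a sulfide or thiophene at sulfur by a peracid.

The barrier is computed for the neutral sulfide and the neutral peracid in the gas phase, so it gives no rate, and this step alone does not show how a sulfide compares with its sulfoxide.

What do the two molecules bring to the step? Of the two, partner A is `CC[S:3]CCC(=O)OC`, which bears S3, and partner B is `C[C:2](=[O:8])[O:5][OH:1]`, which bears O1, C2, O5, H1 and O8. In the drawing, S3 carries an ethyl group and a chain of two methylene carbons that ends in a methyl ester. In the other molecule, O1 is bonded to H1 and to O5, and O5 is bonded to C2. C2 carries a methyl group and the carbonyl oxygen O8.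

Which bonds have to change? Two bonds form, S3-O1 and H1-O8, and two break, O1-H1 and O1-O5. C2-O8 drops to a single bond, and O5-C2 rises to a double bond. The oxygen O1 thus ends on sulfur, and the rest of the peracid leaves as the acid.

What could be reasoned from that alone? One would expect S3 to attack O1 with its lone pair. The forecaster reasoned that the alkyl groups on sulfur would make this attack easy. It expected the ester group to weaken the sulfur's nucleophilicity only slightly. The forecaster argued that the acetyl group would stabilise the negative charge developing on O5 and O8. It inferred the height of the barrier from these effects.

The same reasoning extended to the saddle point. The peroxide bond should be stretched well beyond its normal length there, and it should not yet be severed. H1 should stay closer to O1, and its distance to O8 should shrink. The forecaster assumed that charge would have shifted only in part. It concluded that the transition state would be central.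

The peroxide link is the place to begin with the computed structures. The path has O1-O5 at 1.43 Å at the reactant end of the path and O1-O5 at 1.79 Å at the transition state. The forecast of 1.90 Å for O1-O5 turned out 0.11 Å too long, which counts as a hit.

Next comes the contact that the migrating proton makes with its new partner. The optimised structures have H1-O8 at 1.02 Å at the product end of the path and H1-O8 at 1.70 Å at the transition state. The forecast of 1.55 Å for H1-O8 turned out 0.15 Å too short.

Two distances remain. For the proton's old bond, the path has O1-H1 at 1.00 Å at the reactant end of the path and O1-H1 at 1.00 Å at the transition state. On the sulfur side, the calculation places S3-O1 at 2.22 Å against S3-O1 at 1.54 Å at the product end of the path.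

How far has each bond come at the saddle point? Bond orders are Wiberg bond orders in the IAO basis and charges are IAO charges, at B3LYP-D3(BJ)/def2-SVP. Around the oxygen that moves to sulfur, the structure has an S3-O1 bond order of 0.40 at the transition state and an O1-O5 bond order of 0.55. The proton's two bonds stand at an O1-H1 bond order of 0.74 and an H1-O8 bond order of 0.12. In terms of progress, S3-O1 has made 34% of its change in bond order, and O1-O5 has made 44% of its change in bond order. For the proton, O1-H1 has made 2% of its change in bond order, and H1-O8 has made 12% of its change in bond order. Over the whole set, the four forming and breaking bonds have made 23% of their change in bond order on average, with a synchronicity of 0.54 at the transition state. The blind forecast that the transition state would be central does not hold: the saddle point is early.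

In what sequence do the bonds move? Along the path the bonds change in one stage. Along the path O1-H1 lags behind S3-O1, and along the path H1-O8 lags behind O1-O5. Along the path H1-O8 and O1-H1 change together.

Where does the charge go? At S3 the calculation records S3 with a charge of 0.07 e at the reactant end of the path and S3 with a charge of 0.34 e at the transition state. Between the molecules, partner A has given up 0.39 e of charge at the transition state, and partner B has taken up 0.39 e of charge at the transition state.

That leaves the energy of the step and the height of its barrier. Unless something else is named, an energy here is an electronic energy at ωB97M-V/def2-TZVP on geometries from B3LYP-D3(BJ)/def2-SVP in the gas phase and a barrier is counted from the complex of the two partners. The step as a whole has a reaction energy of -52.7 kcal/mol in electronic energy between the minima at the two ends of the path at ωB97M-V/def2-TZVP//B3LYP-D3(BJ)/def2-SVP in the gas phase. With the saddle point and the minima on both sides kept as optimised at B3LYP-D3(BJ)/def2-SVP, the barrier in electronic energy above the complex of the two partners in the gas phase comes to 11.2 kcal/mol at B3LYP-D3(BJ)/def2-SVP, 13.4 kcal/mol at PBE0-D3(BJ)/def2-TZVP, 20.0 kcal/mol at ωB97X-D/def2-SVP, 19.0 kcal/mol at ωB97X-D/def2-TZVP and 19.8 kcal/mol at ωB97M-V/def2-TZVP. The blind forecast of 12.0 kcal/mol for the barrier in electronic energy above the complex of the two partners at ωB97M-V/def2-TZVP//B3LYP-D3(BJ)/def2-SVP in the gas phase turned out 7.8 kcal/mol too low.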